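`C#C[C:7](N)=[O:2].C/[N:5]=[CH:3]/[NH2:4]`

Two bonds have to be made, N5-C7 and H4-O2, and one has to be given up: N4-H4 breaks. The partners are the amide `C#C[C:7](N)=[O:2]`, whose carbonyl carbon C7 also carries an ethynyl group and an amino group, and the amidine `C/[N:5]=[CH:3]/[NH2:4]`, in which the methyl-bearing N5 and the hydrogen-bearing N4 are both joined to C3. In the adduct `[H]/[N:4]=[CH:3]/[N:5](C)[C:7](N)(C#C)[OH:2]` the nitrogen N5 is attached to C7, and the former H4 stands on O2. The drawn structures show further changes within the same step. C7-O2 drops to a single bond, C3-N5 drops to a single bond, and N4-C3 rises to a double bond. At the saddle point the reacting atoms form a ring of six atoms: H4, O2, C7, N5, C3 and N4.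

The saddle point and the minima on both sides were optimised at B3LYP-D3(BJ)/def2-SVP in the gas phase; every other level enters as a single point on those structures. Two questions are open. How high is the barrier at the level of the geometries? What does each of the two other levels give for the same saddle point?

As to convention, energies are given in electronic energy at B3LYP-D3(BJ)/def2-SVP in the gas phase, unless something else is named, and a barrier is counted from the separated molecules. At the level of the optimisation itself, the calculation finds a barrier in electronic energy above the separated molecules at B3LYP-D3(BJ)/def2-SVP in the gas phase that comes to 9.9 kcal/mol. The single points on these structures yield a barrier in electronic energy above the separated molecules at M06-2X/def2-TZVP//B3LYP-D3(BJ)/def2-SVP in the gas phase that comes to 11.8 kcal/mol. The remaining single points yield a barrier in electronic energy above the separated molecules at ωB97M-V/def2-TZVP//B3LYP-D3(BJ)/def2-SVP in the gas phase that comes to 12.7 kcal/mol.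

The shifts are taken in that order of levels. Set against B3LYP-D3(BJ)/def2-SVP, M06-2X/def2-TZVP//B3LYP-D3(BJ)/def2-SVP raises the barrier, counted from the separated molecules, by 1.9 kcal/mol, both in electronic energy in the gas phase. Set against B3LYP-D3(BJ)/def2-SVP, ωB97M-V/def2-TZVP//B3LYP-D3(BJ)/def2-SVP raises the barrier, counted from the separated molecules, by 2.8 kcal/mol, both in electronic energy in the gas phase.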